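`FC(F)(F)/[CH:6]=[CH:2]/[CH:9]=[CH2:3].N#CCOC(=O)[CH:7]=[CH2:5]`

Two new bonds have to form: C3-C7 and C6-C5. No bond breaks outright. C3-C9 drops to a single bond. C2-C6 drops to a single bond. C7-C5 drops to a single bond. C9-C2 rises to a double bond. Those are the changes I have to carry through. The partners are `[CH2:3]=[CH:9]/[CH:2]=[CH:6]/C(F)(F)F` and `[CH2:5]=[CH:7]C(=O)OCC#N`. C6 bears the trifluoromethyl group. C7 bears the ester group, with the cyano group at its far end. C3 and C5 are methylene ends. I draw the new bonds and get a closed ring of six carbons: C7, C3, C9, C2, C6, C5. The product is `N#CCOC(=O)[C@H]1CC=C[C@H](C(F)(F)F)C1`. As drawn, from left to right, this step is a Diels-Alder reaction. The saddle point is exo, with the ester carbonyl group s-cis to the C7-C5 double bond, and its reacting atoms form a ring of six atoms.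

Now I set my questions. How high is that saddle point? From where do I count it? What happens to the number when the same geometries go to another level? I fix the convention before I touch an energy. The level is ωB97M-V/def2-TZVP//B3LYP-D3(BJ)/def2-SVP in the gas phase and the energies are given in electronic energy, unless something else is named; a barrier is counted from the separated molecules. The saddle point carries a 16.0 kcal/mol barrier in electronic energy above the separated molecules at ωB97M-V/def2-TZVP//B3LYP-D3(BJ)/def2-SVP in the gas phase.

Next, the starting point. I count it a second way. The same saddle point also carries a 19.0 kcal/mol barrier in electronic energy above the complex of the two partners at ωB97M-V/def2-TZVP//B3LYP-D3(BJ)/def2-SVP in the gas phase.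

I go to the level of the geometries themselves. There the saddle point has an 8.8 kcal/mol barrier in electronic energy above the separated molecules at B3LYP-D3(BJ)/def2-SVP in the gas phase. I set the two zeros side by side. Counted from the complex of the two partners the barrier in electronic energy at B3LYP-D3(BJ)/def2-SVP in the gas phase is 6.0 kcal/mol higher than counted from the separated molecules. Keep basis-set superposition in mind: with a double-zeta basis, partners that sit close use each other's basis functions, so the complex and the saddle point both come out a few kcal/mol too low relative to the separated molecules.

I turn to the level now. I hold the geometries fixed and change only the method behind the energy. On the geometries optimised at B3LYP-D3(BJ)/def2-SVP, the saddle point's and those of the minima on both sides, the barrier in electronic energy above the separated molecules in the gas phase comes to 8.8 kcal/mol at B3LYP-D3(BJ)/def2-SVP, 18.7 kcal/mol at B3LYP/6-31G(d), 13.3 kcal/mol at M06-2X/6-311+G(d,p), 10.8 kcal/mol at M06-2X/6-31G(d) and 16.0 kcal/mol at ωB97M-V/def2-TZVP. I take each one against the geometry's own level, one at a time. In electronic energy in the gas phase, the change from B3LYP-D3(BJ)/def2-SVP to B3LYP/6-31G(d)//B3LYP-D3(BJ)/def2-SVP raises the barrier, counted from the separated molecules, by 9.9 kcal/mol. Next, in electronic energy in the gas phase, the change from B3LYP-D3(BJ)/def2-SVP to M06-2X/6-31G(d)//B3LYP-D3(BJ)/def2-SVP raises the barrier, counted from the separated molecules, by 2.1 kcal/mol. Finally, in electronic energy in the gas phase, the change from B3LYP-D3(BJ)/def2-SVP to M06-2X/6-311+G(d,p)//B3LYP-D3(BJ)/def2-SVP raises the barrier, counted from the separated molecules, by 4.5 kcal/mol.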